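Two small molecules meet here, `[CH:8]#[N+:4][CH2-:7]` and `CCC(=O)/[CH:2]=[CH:5]\C`. In the first, a chain of three heavy atoms runs from C8, a carbon with one hydrogen and a triple bond to N4, through N4 with its formal positive charge, to C7, a methylene end with a formal negative charge. In the second, the reacting unit is the double bond C2-C5. C2 carries a ketone carbonyl group, whose far side bears an ethyl group, and C5 carries a methyl group. The carbonyl group and the methyl group stand on the same side of the double bond as drawn. The two alkene carbons are inequivalent and so are the two ends of the chain, so two orientations exist.

Path 2 is drawn as `[CH:8]#[N+:4][CH2-:7].CCC(=O)/[CH:2]=[CH:5]\C>>CCC(=O)[C@H:2]1[CH:8]=[N:4][CH2:7][C@H:5]1C`. Here C8-C2 and C7-C5 form. Path 1 is drawn as `[CH:8]#[N+:4][CH2-:7].CCC(=O)/[CH:2]=[CH:5]\C>>CCC(=O)[C@@H:2]1[CH2:7][N:4]=[CH:8][C@@H:5]1C`. Here C8-C5 and C7-C2 form. On either path C2-C5 drops to a single bond. The carbon-nitrogen triple bond becomes a double bond. The products `CCC(=O)[C@H:2]1[CH:8]=[N:4][CH2:7][C@H:5]1C` and `CCC(=O)[C@@H:2]1[CH2:7][N:4]=[CH:8][C@@H:5]1C` each hold a five-membered ring with one nitrogen atom. They differ in the neighbour of the ring's double bond: on path 2 C8 is bonded to C2, the carbon with the ketone group, whereas on path 1 C8 is bonded to C5, the carbon with the methyl group.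

From the structures alone, the choice between these orientations would rest on the two ends of the chain. The forecaster reasoned that the bond-making orbital of the dipole would sit mainly on C8 and not on C7. The forecaster argued that C8 should pair with the accepting carbon C5 and that C7 should pair with C2. Path 2 was thought to suffer an electronic penalty from the reverse match. The forecaster expected that path 1 would have the lower barrier and guessed a size for the gap between the two paths.

Unless the sentence names something else, read every energy as electronic energy at ωB97M-V/def2-TZVP on geometries from B3LYP-D3(BJ)/def2-SVP in the gas phase and every barrier as measured from the separated molecules. On the ordering of the two paths, the blind forecast that path 1 would have the lower barrier holds: the barrier in electronic energy above the separated molecules at ωB97M-V/def2-TZVP//B3LYP-D3(BJ)/def2-SVP in the gas phase on path 1, 2.4 kcal/mol, is lower than that on path 2, 5.2 kcal/mol. The blind forecast of 2.5 kcal/mol for the gap by which path 1 would lie below the other, both barriers taken in electronic energy above the separated molecules at ωB97M-V/def2-TZVP//B3LYP-D3(BJ)/def2-SVP in the gas phase, came out 0.3 kcal/mol too small, which counts as a hit. Stated as a difference, the barrier in electronic energy above the separated molecules at ωB97M-V/def2-TZVP//B3LYP-D3(BJ)/def2-SVP in the gas phase of path 1 lies 2.8 kcal/mol below that of path 2, and path 1 is favoured over path 2, of the paths computed.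

What separates the two transition states? For what comes next, by bond order is meant the Wiberg bond order in the IAO basis, by charge the IAO charge, at B3LYP-D3(BJ)/def2-SVP. In the optimised structures, the transition state is early in both paths. Both have the s-cis shape, with the oxygen of the carbonyl group on the same side of its bond to C2 as the double bond. The two paths are about the same in the mean share of their change in bond order that the two forming bonds have made, the charge on C8 and the charge on C7, all at the transition state. The next quantity is the synchronicity, and the synchronicity at the transition state of path 1, 0.70, is smaller than that at the transition state of path 2, 0.77. On the two alkene carbons, path 2 shows C2 with a charge of -0.21 e at the transition state of path 2 and C5 with a charge of -0.10 e. Path 1 shows C2 with a charge of -0.26 e at the transition state of path 1 and C5 with a charge of -0.07 e.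

Turning to the products, the reaction energy in electronic energy between the separate, relaxed molecules of the two sides at ωB97M-V/def2-TZVP//B3LYP-D3(BJ)/def2-SVP in the gas phase on path 2, -73.4 kcal/mol, is higher than that on path 1, -74.7 kcal/mol. Last of all, for the barriers, the barrier in electronic energy above the separated molecules at B3LYP-D3(BJ)/def2-SVP in the gas phase on path 2, 2.7 kcal/mol, is higher than that on path 1, -0.4 kcal/mol.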